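`CC[N:4]=[N+:1]=[N-:5].COC(=O)[C:9]#[C:2]C(F)(F)F`

N4-C9 and N5-C2 are the bonds to be made in `CC[N:4]=[N+:1]=[N-:5].COC(=O)[C:9]#[C:2]C(F)(F)F>>CC[n:4]1[n:1][n:5][c:2](C(F)(F)F)[c:9]1C(=O)OC`. The step drawn here, read from left to right, is a 1,3-dipolar cycloaddition of an azide to an alkyne.

What are the two molecules? The azide is a chain of three nitrogens with an ethyl group on N4. N1 is the central atom and carries the formal positive charge, and N5 is the terminal atom and carries the formal negative charge. The alkyne has a methyl ester group on C9 and a trifluoromethyl group on C2, and neither of these two carbons bears a hydrogen.

Which end meets which? The two ends of the nitrogen chain can pair with the two alkyne carbons in two ways, and the drawing takes one of them. N4, the nitrogen with the ethyl group, is joined to C9, the carbon with the ester. N5, the bare end of the chain, is joined to C2, the carbon with the trifluoromethyl group.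

What does the product look like? It is a triazole, a five-membered ring that runs N4, N1, N5, C2, C9 and back to N4, and it carries no formal charges. The ethyl group and the ester group stand on neighbouring ring atoms.

What becomes of the bonds already drawn between the reacting atoms? C9-C2 is a triple bond in the alkyne and a ring bond in the product. N1-N4 and N1-N5 are double bonds in the azide and ring bonds in the product.

The structures are the gas-phase ones throughout, and a solvent model is laid on them in single-point calculations; barriers are told in electronic energy, at B3LYP-D3(BJ)/def2-SVP; as its zero a barrier has the separated molecules. From the gas phase to a conductor-like polarizable continuum model of toluene this step's barrier goes from 6.4 kcal/mol to 7.4 kcal/mol, and the shift is +1.0 kcal/mol. In the class as counted, 486 steps, the shifts centre on a median of +1.1 kcal/mol, with eight of ten inside +0.6 kcal/mol to +1.7 kcal/mol; this step belongs to those counted and lies within that span. Should a further step of the class come up, the barrier in the gas phase plus 1.1 kcal/mol serves as the estimate of the one in the conductor-like model of toluene, the margin being 0.6 kcal/mol, the span's greatest distance from the median; the margin speaks of the shift alone and leaves open whether the continuum model is right; more than half of the median shift is margin here (0.6 kcal/mol of 1.1 kcal/mol): the direction carries to a further step, the size much less so. Carried out on this step, the rule gives 6.4 kcal/mol plus 1.1 kcal/mol, that is 7.5 kcal/mol, beside 7.4 kcal/mol computed in the conductor-like model of toluene, and that leaves 0.1 kcal/mol, inside the margin; had nothing been added, 1.0 kcal/mol would lie between the two.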